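`[H]/[N:7]=[C:5](\[CH:6]=[C:8](N)N)[NH:9]C`

The forecaster pictured the methylamino nitrogen N9 bridging two carbons of the chain. The reactant is `[H]/[N:7]=[C:5](\[CH:6]=[C:8](N)N)[NH:9]C`. The product is `C[NH:9][C:8](N)(N)[CH:6]=[C:5]=[NH:7]`. As drawn, N9 is joined to C5 at the start and to C8 at the end. N9-C8 forms and N9-C5 breaks. The atoms N9, C5, C6 and C8 make up a ring of four atoms at the transition state.

How high should the barrier be? The forecaster reasoned that a four-centre arrangement would be geometrically and electronically poor, since the lone pair on N9 would have to attack C8 while N9 was still partly held by C5. It reasoned that the two amino groups on C8 would push electron density into the alkene, so that C8 should be a poor site for attack by a nucleophile. It thought that turning C5 into a cumulated carbon would cost energy as well. A barrier of the kind that goes with forbidden-type four-centre shifts was therefore expected.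

Where should the transition state lie? The forecaster assumed that the product would stand above the reactant in energy, so that the transition state should look like the product. N9 was expected to have made the greater part of its journey toward C8. The forming bond was guessed to be somewhat shorter than the breaking one, with both expected to be stretched beyond ordinary bonds.

What does the geometry of the saddle point look like? The calculation gives 1.60 Å for N9-C8 and 1.84 Å for N9-C5 at the transition state. For scale, it puts N9-C5 at 1.42 Å at the reactant end of the path and N9-C8 at 1.48 Å at the product end of the path. The saddle point has a single imaginary frequency of 533i cm-1, and in that motion N9-C5 makes up 92% of the stretching of the two forming and breaking bonds in the imaginary mode.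

How are the bonds around the ring distributed there? A convention is needed here: by bond order is meant the Wiberg bond order in the IAO basis, by charge the IAO charge, at B3LYP-D3(BJ)/def2-SVP. The calculation finds an N9-C8 bond order of 0.78 at the transition state and an N9-C5 bond order of 0.48. Along the carbon chain it finds a C8-C6 bond order of 1.01 and a C5-C6 bond order of 1.55, and at the imine end a C5-N7 bond order of 1.83. Counted as progress, on average the two forming and breaking bonds stand at 68% of their change in bond order.

How does the path run? According to the calculation, the path runs in two stages through a single transition state, with no minimum between them. As for the sequence, along the path N9-C8 changes before N9-C5.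

What does the migration cost? For the energies, the level is ωB97M-V/def2-TZVP//B3LYP-D3(BJ)/def2-SVP in the gas phase and the energies are given in electronic energy, unless something else is named; a barrier is counted from the minimum at the reactant end of the path. The calculation gives a barrier of 56.1 kcal/mol in electronic energy above the minimum at the reactant end of the path at ωB97M-V/def2-TZVP//B3LYP-D3(BJ)/def2-SVP in the gas phase. For the step as a whole it gives a reaction energy of 30.9 kcal/mol in electronic energy between the minima at the two ends of the path at ωB97M-V/def2-TZVP//B3LYP-D3(BJ)/def2-SVP in the gas phase.

What became of the guesses? On the height of the climb, the blind forecast of 46.0 kcal/mol for the barrier in electronic energy above the minimum at the reactant end of the path at ωB97M-V/def2-TZVP//B3LYP-D3(BJ)/def2-SVP in the gas phase came out 10.1 kcal/mol too low. On the new bond, the blind forecast of 1.90 Å for N9-C8 at the transition state came out 0.30 Å too long. On the bond that is given up, the forecast of 2.10 Å for N9-C5 came out 0.26 Å too long. On the place of the saddle point along the path, the blind forecast that the transition state would be late holds: this is a late transition state.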